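`CC(=O)[N-:3][N+:1](C)=[CH2:6].NC(=O)[CH:5]=[CH2:8]`

As drawn, an acetyl group sits on N3 and a methyl group on N1 of the dipole, and a carbamoyl group sits on C5 of the alkene: `CC(=O)[N-:3][N+:1](C)=[CH2:6].NC(=O)[CH:5]=[CH2:8]>>CC(=O)[N:3]1[N:1](C)[CH2:6][CH2:8][C@@H:5]1C(N)=O`. The step drawn here, read from left to right, is a 1,3-dipolar cycloaddition of an azomethine imine to an alkene. The dipole `[CH2:6]=[N+:1](C)[N-:3]C(C)=O` has its negative formal charge on N3 and its positive formal charge on N1, and N1 is doubly bonded to the methylene carbon C6. The alkene `[CH2:8]=[CH:5]C(N)=O` has its double bond between C5, which bears one hydrogen besides the carbamoyl group, and the methylene end C8. On the product side stands `CC(=O)[N:3]1[C@@H:5](C(N)=O)[CH2:8][CH2:6][N:1]1C`, which has neither formal charge. Each end of the dipole meets one alkene carbon: C6 meets C8 in the new bond C6-C8, and N3 meets C5 in the new bond N3-C5. In the same step, C6-N1 drops to a single bond and C8-C5 drops to a single bond. The product ring has five members, two adjacent nitrogens and three carbons. N3 has three neighbours in the product, the acetyl carbon, N1 and C5, and N1 has the methyl carbon, N3 and C6. C5 is drawn as a stereocentre of defined configuration. The geometries come from B3LYP-D3(BJ)/def2-SVP and stay the same at both levels; the energies are electronic, in the gas phase; each reaction energy is taken between the separate, relaxed molecules of the two sides. This step's reaction energy reads -53.3 kcal/mol at M06-2X/def2-TZVP and -55.6 kcal/mol at ωB97M-V/def2-TZVP; that is a shift of -2.3 kcal/mol. For this class (238 counted steps), shifts run from -3.4 kcal/mol to -2.3 kcal/mol in eight cases of ten, with a median of -2.9 kcal/mol; among those counted, this step lies at the upper end of that span. Given a further step of the class, the reaction energy at ωB97M-V/def2-TZVP is estimated as the one at M06-2X/def2-TZVP less 2.9 kcal/mol, with a margin of 0.6 kcal/mol, as far as that span reaches from the median; the margin tells how well the one level can stand in for the other in this class, not how accurate either is. This step by the rule: -53.3 kcal/mol less 2.9 kcal/mol comes to -56.2 kcal/mol; the value computed at ωB97M-V/def2-TZVP is -55.6 kcal/mol; the two values lie 0.6 kcal/mol apart, inside the margin.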